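We begin with what the forecaster could see: the two structures, the bonds that change, the level, the medium and the question asked. What it could not see is any number of the calculation. Let us put the step on the board: `C[C:4]#[N+:2][CH2-:3].CC(=O)[C:6](C)=[CH2:8]>>CC(=O)[C@@:6]1(C)[C:4](C)=[N:2][CH2:3][CH2:8]1`. As drawn, from left to right, this step is a 1,3-dipolar cycloaddition of a nitrile ylide to an alkene. Partner A is `[CH2-:3][N+:2]#[C:4]C`, which bears N2, C3 and C4, and partner B is `[CH2:8]=[C:6](C)C(C)=O`, which bears C6 and C8.

Reading the drawing, we see that two bonds form, C4-C6 and C3-C8, that C6-C8 drops to a single bond, and that C4-N2 drops from a triple to a double bond. As drawn, N2 carries the positive formal charge and C3 the negative one. C4 carries a methyl group. C6 carries a methyl group and an acetyl group, and C8 is a methylene end. The product as drawn is a five-membered ring.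

We follow the forecaster now. The forecaster reasoned that C3 carries the excess electron density of the dipole and that C4 is its electrophilic end. It reasoned that conjugation with the acetyl group would make C8 the electrophilic position. The forecaster expected C3 to reach for C8. It thought that C4-C6 should stay the longer of the two forming bonds because C6 is fully substituted. The forecaster expected a high-lying ylide and an alkene with an accepting orbital lowered by the acetyl group, and it inferred a barrier from those two points. The forecaster reasoned that a very exothermic step should have an early transition state.

Now we turn to the calculation, and we ask how high the climb to the saddle point is. The level is ωB97M-V/def2-TZVP//B3LYP-D3(BJ)/def2-SVP in the gas phase, the energies are given in electronic energy with zero-point energy and a barrier is counted from the separated molecules, unless something else is named. The calculation gives a 5.9 kcal/mol barrier at ωB97M-V/def2-TZVP//B3LYP-D3(BJ)/def2-SVP in the gas phase, in electronic energy with zero-point energy, above the complex of the two partners. Beside it we write a 5.5 kcal/mol barrier at B3LYP/6-31G(d)//B3LYP-D3(BJ)/def2-SVP in the gas phase, in electronic energy with zero-point energy, above the separated molecules. Under both goes a 1.1 kcal/mol barrier at ωB97M-V/def2-TZVP//B3LYP-D3(BJ)/def2-SVP in the gas phase, in electronic energy with zero-point energy, above the separated molecules. The blind forecast of 8.5 kcal/mol for the barrier in electronic energy with zero-point energy above the separated molecules at ωB97M-V/def2-TZVP//B3LYP-D3(BJ)/def2-SVP in the gas phase came out 7.4 kcal/mol too high. For the step as a whole we note a -69.7 kcal/mol reaction energy at ωB97M-V/def2-TZVP//B3LYP-D3(BJ)/def2-SVP in the gas phase, in electronic energy with zero-point energy, between the separate, relaxed molecules of the two sides.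

What does the saddle point look like? We take the two forming bonds one at a time. The optimised structure has C4-C6 at 2.53 Å at the transition state. The forecast of 2.85 Å for C4-C6 came out 0.32 Å too long. Turning to the other bond, the same structure has C3-C8 at 2.48 Å. The forecast of 2.20 Å for C3-C8 came out 0.28 Å too short. For comparison we write down C4-C6 at 1.54 Å at the product end of the path and C3-C8 at 1.55 Å.

Next we look at the frontier orbitals of the separate partners. On the board go the HOMO of partner A at -5.3 eV at B3LYP-D3(BJ)/def2-SVP and the LUMO of partner B at -1.6 eV at B3LYP-D3(BJ)/def2-SVP. Beside them stand the HOMO of partner B at -6.9 eV at B3LYP-D3(BJ)/def2-SVP and the LUMO of partner A at -0.1 eV at B3LYP-D3(BJ)/def2-SVP. The gap from the HOMO of partner A to the LUMO of partner B at B3LYP-D3(BJ)/def2-SVP, 3.7 eV, is smaller than the gap from the HOMO of partner B to the LUMO of partner A at B3LYP-D3(BJ)/def2-SVP, 6.8 eV.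

How far have the electrons moved by the saddle point? Charges are IAO charges and bond orders are Wiberg bond orders in the IAO basis, at B3LYP-D3(BJ)/def2-SVP. Partner A has given up 0.21 e of charge at the transition state, and partner B has taken up 0.21 e of charge at the transition state.

The last question is how far the bonds have come. The saddle point shows a bond order of 0.13 for C4-C6 at the transition state and a bond order of 0.25 for C3-C8. Alongside these we write a bond order of 1.63 for C6-C8 and a bond order of 1.40 for C3-N2. C4-C6 has made 14% of its change in bond order, and C3-C8 has made 25% of its change in bond order. On average the two forming bonds stand at 19% of their change in bond order, and the calculation adds a synchronicity of 0.71 at the transition state. The blind forecast that the transition state would be early holds: the transition state is early.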